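`C[C:1]#[N+:10][CH-:7]/[CH:4]=[C:8](/c1ccc(Br)cc1)[CH3:2]`

Two bonds have to change at one hydrogen: H2-C1 forms and H2-C2 breaks. The reaction is drawn as `C[C:1]#[N+:10][CH-:7]/[CH:4]=[C:8](/c1ccc(Br)cc1)[CH3:2]>>C/[CH:1]=[N:10]/[CH:7]=[CH:4]\[C:8](c1ccc(Br)cc1)=[CH2:2]`. The step drawn here, read from left to right, is a [1,6] shift of hydrogen from a methyl group, cis to the dipole on the far carbon of the vinyl group, to the nitrile carbon of a C-vinyl nitrile ylide, giving a 2-azatriene.

Reading the left side atom by atom, C2 is a methyl carbon that bears H2 and is attached to C8. C8 also carries the bromophenyl group and is double-bonded to C4. C4 is joined to C7, which holds a formal negative charge, and C7 is joined to N10, which holds a formal positive charge. N10 is triple-bonded to C1, and C1 carries the second methyl group. On the right side the formal charges are gone. C1 now bears the former H2 and is double-bonded to N10, and C2 has become a terminal methylene carbon. In the drawing, C4-C7 rises to a double bond, C8-C4 drops to a single bond and C2-C8 rises to a double bond. H2 travels from C2 to C1, the two ends of a chain that runs through C8, C4, C7 and N10. The structures fix which atoms take part. They leave open where the transition state lies on the path and what it costs.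

Throughout, energies are given in electronic energy at B3LYP-D3(BJ)/def2-SVP in the gas phase and a barrier is counted from the minimum at the reactant end of the path, unless something else is named. Likewise, the charges are IAO charges and the bond orders are of Wiberg's kind, in the IAO basis.

The atoms to watch along the path are H2, C1 and C2. 25% into the stretch of the path in which the bonds change, the electronic energy at B3LYP-D3(BJ)/def2-SVP in the gas phase stands at 5.4 kcal/mol above the minimum at the reactant end of the path; H2-C1 is 1.97 Å long (bond order 0.07), H2-C2 is 1.12 Å long (0.87).

Where does the transition state lie? The transition state lies at 64% of the stretch of the path in which the bonds change.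

How high does it stand? The calculation finds a barrier of 10.2 kcal/mol above the minimum at the reactant end of the path, in electronic energy at B3LYP-D3(BJ)/def2-SVP in the gas phase. Beside that figure stands a barrier of 11.8 kcal/mol above the minimum at the reactant end of the path, in electronic energy at ωB97M-V/def2-TZVP//B3LYP-D3(BJ)/def2-SVP in the gas phase.

How far have H2-C1 and H2-C2 changed at the transition state? At the transition state the two forming and breaking bonds stand, on average, at 42% of their change in bond order; under 40% counts as early and over 60% as late, so it is central; the per cent of the stretch measures something else, the place on the way.

Attention stays on H2, between C1 and C2, at the next point of the path. 76% into the stretch of the path in which the bonds change, the electronic energy at B3LYP-D3(BJ)/def2-SVP in the gas phase stands at 4.4 kcal/mol above the minimum at the reactant end of the path; H2-C1 is 1.18 Å long (bond order 0.71), H2-C2 is 1.58 Å long (0.21).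

The path goes on beyond the point at 76% of that stretch: the energy there is still 21.2 kcal/mol above the minimum at the product end of the path. The step has a reaction energy of -16.8 kcal/mol between the minima at the two ends of the path, in electronic energy at B3LYP-D3(BJ)/def2-SVP in the gas phase. This step's reaction energy is better taken from ωB97M-V/def2-TZVP, which on the same geometries gives -24.6 kcal/mol.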